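In the step `N#Cc1cccc([C:7]2=[C:5](C(F)(F)F)[CH2:1][S:9](=O)(=O)[CH2:3]2)c1>>N#Cc1cccc([C:7]([C:5](C(F)(F)F)=[CH2:1])=[CH2:3])c1.O=[S:9]=O`, the bonds to be broken are C1-S9 and C3-S9, and the bonds to be remade are those along the carbon chain C1, C5, C7, C3. As drawn, from left to right, this step is a cheletropic loss of sulfur dioxide from a 3-sulfolene to a diene.

The reactant `N#Cc1cccc([C:7]2=[C:5](C(F)(F)F)[CH2:1][S:9](=O)(=O)[CH2:3]2)c1` is a five-membered ring that holds one sulfur atom and four carbon atoms. Going round it by the labels, C1 is a methylene carbon bonded to S9 and to C5. C5 is joined to C7 by the one double bond of the ring. C7 is bonded to C3, a second methylene carbon, and C3 is bonded to S9. S9 carries two oxygen atoms, each doubly bonded, and both of them remain on it in the product.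

The products are the diene `[CH2:3]=[C:7]([C:5](=[CH2:1])C(F)(F)F)c1cccc(C#N)c1` and sulfur dioxide `O=[S:9]=O`. C1-S9 breaks and C3-S9 breaks in the same step, and S9 departs with its two oxygen atoms. No new bond joins atoms that were apart in the reactant. C1-C5 rises to a double bond, C7-C3 rises to a double bond, and C5-C7 drops to a single bond. The single ring double bond between the two inner carbons thus gives way to two double bonds at the ends of a four-carbon chain, with C1 and C3 as its methylene ends.

The reacting atoms carry different groups. C5 bears a trifluoromethyl group. C7 bears a phenyl ring, and that ring has a cyano group in the meta position to the point of attachment. C1 and C3 bear two hydrogen atoms each, and no hydrogen moves in this step. C1 therefore stands next to the carbon with the trifluoromethyl group, while C3 stands next to the carbon with the aryl group. The two sulfur-carbon bonds that break thus differ in their neighbours as drawn. Both groups keep their bonds to the chain, and in the diene they sit on the two adjacent inner carbons, C5 and C7.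

At B3LYP-D3(BJ)/def2-SVP in the gas phase: electronic energies, counted from the minimum at the reactant end of the path; a bond's progress is the share made of its change in Wiberg bond order between the path's two ends. The barrier comes to 19.4 kcal/mol, the reaction energy to -0.3 kcal/mol. At the saddle point C1-S9 measures 2.43 Å (bond order 0.29) and C3-S9 measures 2.20 Å (bond order 0.41). There the two breaking bonds have come 54% of their way on the mean; in its class, 408 steps computed alike, the median is 54% and eight of ten lie between 50% and 58%: this step lies inside that span. Up to a reaction energy of +1.1 kcal/mol, their median, these steps make up the half with the lower reaction energies, with saddle points at a median of 54%; the other half at 55%: in this class the two halves do not part clearly; this step is of the half with the lower reaction energies. Its class beside two others computed alike, in the order of their median reaction energies; each gives that median and the median of how far the bonds have come at the saddle points: a 1,3-dipolar cycloaddition of a nitrile imine to an alkene, 273 steps: -56.0 kcal/mol, 23%; a hetero-Diels-Alder reaction of a heterodiene with an alkene, 165 steps: -29.0 kcal/mol, 35%; this step's class, 408 steps: +1.1 kcal/mol, 54%. A basis as small as def2-SVP describes oxidised sulfur poorly. With the geometries unchanged, a better level, ωB97M-V/def2-TZVP, gives this step a barrier of 33.6 kcal/mol and a reaction energy of +11.4 kcal/mol. In electronic energy the step is therefore uphill, not downhill. At ωB97M-V/def2-TZVP the median reaction energy for this step's class would be about +14 kcal/mol in place of +1.1 kcal/mol.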